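Look at the starting molecule with me, `C=CCOc1ccccc1CC`, or with its labels `CCc1c[cH:1][cH:8][cH:5][c:6]1[O:4][CH2:11][CH:9]=[CH2:7]`. You see a benzene ring that carries an ether oxygen, O4, on ring carbon C6. On one side of C6 sits a ring carbon with an ethyl group; on the other side sits C5, which bears only a hydrogen. O4 is tied through the methylene carbon C11 to an allyl chain, C11 to C9 to the terminal methylene C7. Now look at the product, `[CH2:11]=[CH:9][CH2:7][C@@H:5]1[CH:8]=[CH:1]C=C(CC)[C:6]1=[O:4]`. The allyl chain has moved to C5 and is attached there through C7, and O4 has become a carbonyl oxygen on C6.

Which bonds must change? C5-C7 forms and O4-C11 breaks. C6-O4 rises to a double bond, and so does C11-C9, while C9-C7 drops to a single bond. The atoms O4, C11, C9, C7, C5 and C6 make up a six-membered ring at the transition state, and the shape treated here is the boat.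

What would you say with only these drawings before you? A forecaster who saw no number reasoned as follows. It expected the ring to pay a penalty for giving up its benzene character, so the climb should exceed that of a plain allyl vinyl ether. The forecaster thought the boat shape would add something further on top. On timing, the forecaster argued that the oxygen should help the cleavage of its bond to the allyl carbon, and that the ring would be reluctant to bond at C5, so the breaking should run ahead of the making. The forecaster judged that the transition state would sit in the middle of the bond changes, since the new bond would still be unmade there. It expected a single saddle with no intermediate.

Now walk the path. Two conventions come before any number: charges are IAO charges and bond orders are Wiberg bond orders in the IAO basis, and unless something else is named, an energy here is an electronic energy at B3LYP-D3(BJ)/def2-SVP in the gas phase, and a barrier is counted from the minimum at the reactant end of the path.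

Stop in the middle of the stretch and look at the two ends of the allyl chain: at 50% of the stretch of the path in which the bonds change the electronic energy at B3LYP-D3(BJ)/def2-SVP in the gas phase is 36.0 kcal/mol above the minimum at the reactant end of the path, with C5-C7 at 2.34 Å (bond order 0.29), O4-C11 at 2.18 Å (0.28). Where is the top? In the calculation the transition state comes at 54% of the stretch of the path in which the bonds change. How high is it? The computed path has a barrier of 36.1 kcal/mol in electronic energy above the minimum at the reactant end of the path at B3LYP-D3(BJ)/def2-SVP in the gas phase. A single-point energy on the same geometries yields a barrier of 43.4 kcal/mol in electronic energy above the minimum at the reactant end of the path at ωB97M-V/def2-TZVP//B3LYP-D3(BJ)/def2-SVP in the gas phase. On the height, the blind forecast of 34.0 kcal/mol for the barrier in electronic energy above the minimum at the reactant end of the path at B3LYP-D3(BJ)/def2-SVP in the gas phase came out 2.1 kcal/mol too low.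

Now the sequence of the two bonds. The blind forecast that O4-C11 would change before C5-C7 along the path holds: along the path O4-C11 changes before C5-C7. As for the place of the saddle, the forecast that the transition state would be central holds: judged by how far the bond changes have come, the transition state is central.

Go on toward the product end and look again at C7 next to C5, and at C11 next to O4: at 96% of the stretch of the path in which the bonds change the electronic energy at B3LYP-D3(BJ)/def2-SVP in the gas phase is 22.9 kcal/mol above the minimum at the reactant end of the path, with C5-C7 at 1.71 Å (bond order 0.84), O4-C11 at 2.55 Å (0.03). That leaves the shape of the profile between the two ends. The blind forecast that the path would run in one stage holds: the path has a single stage.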